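`Cl[C:9]#[N+:3][O-:5].[CH2:1]=[O:6]`

One change between the two reactions: the group on C1 of the carbonyl molecule is hydrogen in one member and methyl in the other. The hydrogen member as drawn: `Cl[C:9]#[N+:3][O-:5].[CH2:1]=[O:6]>>Cl[C:9]1=[N:3][O:5][CH2:1][O:6]1`. The methyl member as drawn: `Cl[C:9]#[N+:3][O-:5].C[CH:1]=[O:6]>>C[C@H:1]1[O:5][N:3]=[C:9](Cl)[O:6]1`. The other reactant, `[O-:5][N+:3]#[C:9]Cl`, stays the same in both. Reading the labels: O6 is the carbonyl oxygen and bonds to C9, while O5 is the oxygen on N3 and bonds to C1. Two bonds form, C9-O6 and O5-C1, while O6-C1 drops to a single bond and C9-N3 drops from a triple to a double bond. The five atoms C9, N3, O5, C1 and O6 end up in a ring, with chlorine still on C9. The varied group sits directly on C1, an atom that gains a bond, and its neighbour O6 gains the other new bond.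

Open questions for later me: what does methyl in place of hydrogen do to the barrier? Does O5-C1, the bond at the substituted carbon, look different at the transition state? Does C9-O6, one atom removed, look different too? And where does each step end?

The setting, unless another is named: electronic energy, ωB97M-V/def2-TZVP//B3LYP-D3(BJ)/def2-SVP, the gas phase, with a barrier measured from the separated molecules. Now the barrier itself. In the calculation, going from the hydrogen member to the methyl member raises the barrier in electronic energy above the separated molecules at ωB97M-V/def2-TZVP//B3LYP-D3(BJ)/def2-SVP in the gas phase by 1.5 kcal/mol, from 7.7 kcal/mol to 9.2 kcal/mol.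

Then the two transition states, one bond at a time, each with its ring of five reacting atoms. The bond orders are of Wiberg's kind, in the IAO basis, at B3LYP-D3(BJ)/def2-SVP. Start at the carbon carrying the group, with O5-C1: O5-C1 at the transition state of the hydrogen member, 2.12 Å, is shorter than that bond at the transition state of the methyl member, 2.16 Å. Then C9-O6 and the overall progress of the pair: the two members are about the same in the C9-O6 distance, the mean share of their change in bond order that the two forming bonds have made and the synchronicity, all at the transition state.

Each member's own two bonds are worth writing down. For hydrogen, C9-O6 at the transition state of the hydrogen member, 2.02 Å, is shorter than O5-C1, 2.12 Å, and O5-C1 and C9-O6 are about equally far along at the transition state of the hydrogen member. For methyl, C9-O6 at the transition state of the methyl member, 2.00 Å, is shorter than O5-C1, 2.16 Å, and at the transition state of the methyl member, O5-C1 and C9-O6 are about equally far along. Where on the path do these saddle points sit? The transition state is early in both members.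

Now the ring products: the reaction energy in electronic energy between the separate, relaxed molecules of the two sides at ωB97M-V/def2-TZVP//B3LYP-D3(BJ)/def2-SVP in the gas phase for the methyl member, -48.9 kcal/mol, is higher than that for the hydrogen member, -50.9 kcal/mol. A final check, from the level used for the geometries: the barrier in electronic energy above the separated molecules at B3LYP-D3(BJ)/def2-SVP in the gas phase for the methyl member, 7.2 kcal/mol, is higher than that for the hydrogen member, 6.0 kcal/mol.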